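In `O=C(c1c(OC)c[c:5](c2c1OC(C)(C=C2)C)[O-:8])C.C(=C)[CH2:7][Br:1]>>c12c([c:5]([O:8][CH2:7]C=C)cc(OC)c2C(C)=O)C=CC(C)(C)O1.[Br-:1]`, the reacting oxygen O8 carries the formal negative charge and sits on the ring carbon C5, whose neighbours are a ring methine carbon and a ring-fusion carbon; the acetyl group stands para to C5 and the methoxy group meta to it. The other reacting centre, C7, is a methylene carbon that bears Br1 and a vinyl group. As drawn, O8-C7 forms and C7-Br1 breaks, and the bromine appears in the products as bromide. The step is an SN2 attack on an alkyl halide by an aryloxide. The height of the saddle point can be quoted as several numbers, all correct. Which kind of energy is meant, where does the count begin, and how far apart do the numbers lie? Throughout, barriers count from the separated molecules, in gas-phase electronic energy, except where stated. The coordinates and energies rest on a neural network potential named OrbMol v2. Electronic energy comes first: the saddle point stands at a 4.0 kcal/mol barrier, in electronic energy, above the separate molecules. The next kind of energy is free energy, with its low modes treated after Grimme. In that treatment, each vibration's entropy lies between that of a harmonic oscillator and that of a free rotor, a softer vibration lying closer to the rotor, while zero-point energy and enthalpy stay harmonic. The barrier from the separated molecules climbs by 12.5 kcal/mol as free energy (298 K, 1 atm, low modes treated after Grimme) takes the place of electronic energy. The saddle point then stands at a 16.5 kcal/mol barrier, in free energy, above the separate molecules. What changes when the zero moves away from the isolated molecules? The second zero gives a 16.4 kcal/mol barrier, in electronic energy, above the complex of both partners. From the complex of the two partners the electronic barrier is 12.4 kcal/mol higher than from the isolated molecules. In free energy, the same saddle point stands at a 15.8 kcal/mol barrier, in free energy, above the two partners' complex. The barrier is that of one initial conformer. The potential imitates ωB97M-V with def2-TZVPD.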